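`C=[C:12]1NO[CH:1]([NH:8]C)[CH2:4]1>>C=[C:12](NO[CH:1]=[CH2:4])[NH:8]C` is the first reaction and `CC(C)(C[CH2:9]O)[C:10](O)=[O:6]>>CC1(C)C[CH:9](O)[C:10]1(O)[OH:6]` is the second reaction. How far apart do the barriers lie, in electronic energy and in free energy, for the opening of the five-membered ring with its methylamino group and for the closing of the open-chain hydroxy acid into a four-membered carbon ring?

Start with the first reaction and read the drawing the way you read any substrate. The starting molecule is a five-membered ring of three carbons, one nitrogen and one oxygen, with the nitrogen and the oxygen bonded to each other. C12 stands next to the ring nitrogen and carries a methylene group outside the ring. C1 stands next to the ring oxygen and carries the methylamino group through N8. C4 is the ring methylene between C1 and C12.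

Now the changes. N8-C1 breaks and N8-C12 forms, so the methylamino group moves across the ring from one carbon to another. In the same step C12-C4 breaks, and the ring is open. C1-C4 rises to a double bond. That makes two bonds that break, one that forms and one that gains an order. The atoms N8, C1, C4 and C12 form a ring of four atoms at the transition state. The nitrogen-oxygen bond stays where it was. What stands at the end is a chain. C12 keeps its methylene group and now holds two nitrogens, N8 with its methyl group and the old ring nitrogen. That ring nitrogen is still bonded to the oxygen, and the oxygen ends up on a vinyl group made of C1 and C4.

The second reaction starts from an open chain. One end of it is a carboxylic acid group, with C10 as its carbon and O6 as its carbonyl oxygen. Next to C10 stands a carbon with two methyl groups, then a methylene group, then C9, which carries a hydroxy group and two hydrogens, one of them H9.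

Here a hydrogen moves and a ring closes. C9-H9 breaks and O6-H9 forms, so H9 goes from the carbon of the alcohol to the carbonyl oxygen of the acid. C9-C10 forms, and that closes a four-membered ring made of carbon alone. C10-O6 drops to a single bond. That makes two bonds that form, one that breaks and one that loses an order. The atoms C9, C10, O6 and H9 form a ring of four atoms at the transition state. At the end C10 carries two hydroxy groups, one of them O6 with the former H9 on it, and C9 keeps its own hydroxy group. The acid group is gone, and a cyclobutane stands in its place.

One reaction opens a ring and the other closes one. The first drawing ends with a carbon-carbon double bond that was absent at the start, and the second ends with its carbon-oxygen double bond gone. The first drawing holds two nitrogens and one oxygen, and the second holds three oxygens. In the first reaction every hydrogen stays on its atom, on the methyl group, the ring carbons, the outer methylene and the two nitrogens. In the second reaction the hydrogens sit on the two methyl groups, the two chain carbons and the two hydroxy oxygens, and one of them changes its atom.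

For the two drawings laid side by side, one or more of the bonds that form or break in the second reaction end at a hydrogen atom, in the first reaction none does; both start from one molecule and end as one; the two are paired because their electronic barriers lie within 5.0 kcal/mol, their heavy atoms within three, they share no molecule and are not of one class. The first drawing has eight heavy atoms and the second nine. All barriers here stand at ωB97M-V/def2-TZVP on geometries from B3LYP-D3(BJ)/def2-SVP in the gas phase; each barrier is counted from the minimum at the reactant end of the path. A frequency calculation at B3LYP-D3(BJ)/def2-SVP gives the zero-point and thermal terms; the temperature is 298.15 K. For the first reaction, in kcal/mol: 87.0 in electronic energy, 84.4 with zero-point energy, 84.1 as an enthalpy, 85.5 as a free energy (harmonic, 1 atm), 85.1 as a free energy (low modes after Grimme, 1 M). From electronic energy to free energy, the second reaction's barrier in kcal/mol reads 87.6 (electronic energy), 83.4 (zero-point energy added), 83.0 (enthalpy), 84.8 (free energy, harmonic, 1 atm), 84.2 (free energy, low modes after Grimme, 1 M). From 1 atm to 1 M neither free-energy barrier moves: in each reaction one species becomes one saddle point. The low modes' treatment after Grimme moves the first reaction's barrier by about -0.3 and the second's by about -0.5 kcal/mol in the last step, apart from the standard state.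

In electronic energy and in free energy (low modes after Grimme, 1 M) alike the two barriers lie within 1.0 kcal/mol of each other. Zero-point energy gives +1.6, the step to enthalpy +0.1, the step to free energy -0.4 and the last step +0.2 kcal/mol to the first reaction's barrier less the second's: in sum +1.5 kcal/mol, from -0.6 kcal/mol in electronic energy to +0.9 kcal/mol in free energy (low modes after Grimme, 1 M); a plus raises the first reaction's barrier against the second's. No other step moves the gap as far as zero-point energy does; in 74 of every 100 pairs of this kind (a hydrogen at the changing bonds in one reaction alone; both from one molecule to one) chosen as this one is, computed alike, in which one step leads at all, the same step leads. With zero-point energy the second reaction's barrier changes by -4.2 and the first reaction's by -2.6 kcal/mol: the lower step is the second reaction's.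

In the second reaction as drawn, C9-H9 sits at the open end of the chain, on the carbon that carries the hydroxy group. Counted off the drawings, the first reaction has ten bonds to hydrogen at its start and the second twelve. The first reaction has ten modes above 2,500 cm-1 in the reactant and ten at the saddle point; the second has twelve and eleven; in both the first count equals the number of bonds to hydrogen atoms; the second reaction has one such mode fewer at its saddle point and one bond to hydrogen that breaks, C9-H9; the first reaction has none fewer and none that breaks. Of the two zero-point steps the modes above 2,500 cm-1 give +0.2 in the first reaction and -4.4 kcal/mol in the second, the lower in the second reaction; all other modes together give -2.8 in the first and +0.2 kcal/mol in the second. The zero-point step is the lower where a hydrogen is among the atoms whose bonds form or break, as in 79 of 100 pairs of this kind; here every pair of the kind is counted, whichever step leads, and only the two zero-point steps are compared. The modes above 2,500 cm-1 are the stretches of the bonds to hydrogen; in the second reaction the hydrogen whose bond breaks has no such stretch at the saddle point, and that stretch's zero-point energy comes off the barrier; all other modes together close again 3.0 kcal/mol of the gap of 4.6 kcal/mol that the modes above 2,500 cm-1 put between the two zero-point steps.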